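At the reactant end of the path, each atom still has the partners that the drawing gives it, and two molecules are present: `[BH3-:9][NH3+:3]` and `Cc1ccc([N:1]=[CH2:2])cc1`. The boron atom B9 carries three hydrogens, among them H9, and a formal negative charge. The nitrogen atom N3, joined to B9, carries three hydrogens, among them H3, and a formal positive charge. In the other molecule N1 and C2 share a double bond; C2 is a methylene end, and N1 is attached to a benzene ring that carries a methyl group at the para position.

The change as drawn is `[BH3-:9][NH3+:3].Cc1ccc([N:1]=[CH2:2])cc1>>[BH2:9][NH2:3].Cc1ccc([NH:1][CH3:2])cc1`. As drawn, from left to right, this step is a transfer of two hydrogens from an amine borane to an imine. Reading the two sides against each other, H3 leaves N3 for N1, and H9 leaves B9 for C2. H3-N3 breaks and H3-N1 forms; B9-H9 breaks and H9-C2 forms. So two bonds form and two break, and two different hydrogens are involved, one from nitrogen and one from boron. C2-N1 drops to a single bond. On the right of the arrow stand `[BH2:9][NH2:3]`, in which B9 and N3 each keep two hydrogens, and `[CH3:2][NH:1]c1ccc(C)cc1`, in which C2 carries three hydrogens and N1 carries one. The ring and its methyl group are drawn alike on both sides.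

The drawing leaves open what this change costs in energy and where on the path its highest point lies. For those quantities, unless something else is named, an energy here is an electronic energy at B3LYP-D3(BJ)/def2-SVP in the gas phase, and a barrier is counted from the complex of the two partners. For the changing bonds, by bond order is meant the Wiberg bond order in the IAO basis. The atoms to look at are H3 and H9, each with its old partner and its new one: 5% into the stretch of the path in which the bonds change, the electronic energy at B3LYP-D3(BJ)/def2-SVP in the gas phase stands at 7.6 kcal/mol above the complex of the two partners; H3-N1 is 1.72 Å long (bond order 0.12), H9-C2 is 1.95 Å long (0.08), H3-N3 is 1.05 Å long (0.78), B9-H9 is 1.23 Å long (0.88).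

What the calculation can establish for this case is the position of the saddle point along that stretch, and its height. Where does the transition state lie? The transition state lies at 42% of the stretch of the path in which the bonds change. How high does it stand? The calculation gives a 14.2 kcal/mol barrier in electronic energy above the complex of the two partners at B3LYP-D3(BJ)/def2-SVP in the gas phase. Beside that figure stands an 18.6 kcal/mol barrier in electronic energy above the complex of the two partners at ωB97M-V/def2-TZVP//B3LYP-D3(BJ)/def2-SVP in the gas phase. How far have the bonds come at that point? The four forming and breaking bonds have made 37% of their change in bond order at the transition state, on average: by that measure (under 40% early, over 60% late) it is early; where it lies on the way, in per cent of the stretch, is another measure. The path has a single stage.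

Then the bonds to read again are H3-N1, H9-C2, H3-N3 and B9-H9: 74% into the stretch of the path in which the bonds change, the electronic energy at B3LYP-D3(BJ)/def2-SVP in the gas phase stands at 8.8 kcal/mol below the complex of the two partners; H3-N1 is 1.03 Å long (bond order 0.81), H9-C2 is 1.13 Å long (0.81), H3-N3 is 1.77 Å long (0.09), B9-H9 is 1.71 Å long (0.13). At 74% of that stretch the path is not yet at its end: the energy there lies 20.2 kcal/mol above the minimum at the product end of the path. The step has a reaction energy in electronic energy between the minima at the two ends of the path at B3LYP-D3(BJ)/def2-SVP in the gas phase that comes to -29.0 kcal/mol.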